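Which of the two new bonds is the shorter at the transition state of this step? Here is the reaction as drawn, and we read it together at the board: `C1N(CCC(OC(Nc2ccc(C(C)C)cc2)=O)C1)C[C:1]#[CH:7].C1CCC([N:9]=[N+:5]=[N-:2])CC1>>N(C(OC1CCN(C[c:1]2[n:2][n:5][n:9](C3CCCCC3)[cH:7]2)CC1)=O)c1ccc(cc1)C(C)C`. In kind, the step is a cycloaddition of an azide to a terminal alkyne that gives the 1,4-triazole.

Let us take the structures in turn. In the substrate, C7 is the terminal alkyne carbon and carries a hydrogen. Its neighbour C1 bears the methylene group that links the alkyne to the ring nitrogen. In the cyclohexyl azide, N9 carries the cyclohexyl ring, N5 is the central nitrogen with a formal positive charge, and N2 is the terminal nitrogen with a formal negative charge. Two bonds form, C7-N9 and C1-N2. The product holds a new five-membered ring.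

We now have three questions for the transition state. How far apart are the atoms of each new bond? What are the bond orders of C7-C1, N9-N5 and N5-N2 there? And which partner gives up charge? The neural network potential OrbMol v2 yielded both geometries and energies. The potential mimics ωB97M-V with def2-TZVPD. A small network trained on like steps at the potential's target DFT level corrected geometries and energies alike.

We begin with the distances. C7-N9 at the transition state, 2.12 Å, is shorter than C1-N2, 2.20 Å. For these two bonds the calculation also has C7-N9 of length 1.35 Å at the product end and C1-N2 at 1.36 Å at the end of the path.

Now we turn to the bond orders. Charges and Wiberg bond orders were taken from GFN2-xTB. The two new bonds appear as C7-N9 with a bond order of 0.25 at the saddle and C1-N2 with a bond order of 0.25. Within the alkyne and the azide we find C7-C1 with a bond order of 2.60, N9-N5 with a bond order of 1.47 and N5-N2 with a bond order of 2.07.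

And the charge? The substrate has given up electron density at the saddle point, and the cyclohexyl azide has taken up electron density at the transition state.

That leaves the energy. Counting starts at the two partners' complex, in gas-phase electronic energy. This step faces a 28.0 kcal/mol barrier. Where does the step finish? For the whole step the computation yields a -69.5 kcal/mol reaction energy between the path's two minima. Just one starting conformer and arrangement of the partners was followed.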